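Student: When these two molecules meet, what happens to their bonds, and in what sequence?

Tutor: Start with the groups on the atoms that react, as drawn in `C[C:1](=[O:9])/[CH:8]=[CH:4]/Cl.CCO[C:7](C)=[CH2:3]>>CCO[C@:7]1(C)[O:9][C:1](C)=[CH:8][C@@H:4](Cl)[CH2:3]1`. In the first molecule, C4 bears the chlorine and is double-bonded to C8. C8 is joined to C1, and C1 bears a methyl group and the carbonyl oxygen O9. In the second molecule, C7 bears a methyl group and an ethoxy group, and its double bond runs to the methylene carbon C3.

Two bonds form, C4-C3 and O9-C7, and a six-membered ring closes through O9, C1, C8, C4, C3 and C7. C8-C1 rises to a double bond, C4-C8 drops to a single bond, C1-O9 drops to a single bond and C3-C7 drops to a single bond.

The step drawn here, read from left to right, is a hetero-Diels-Alder reaction of a heterodiene with an alkene.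

Let me tell you what a forecaster expected from these structures alone. The forecaster reasoned that C3 would be the nucleophilic end of the second molecule and that C4 would be the electrophilic end of the first. It expected the strongest match between those two carbons, so C4-C3 should run ahead of O9-C7. The forecaster thought that the ethoxy oxygen would favour that lag. The forecaster judged that the transition state would be central overall, even with the oxygen bond trailing. The forecaster thought the chlorine on C4 would lower the barrier somewhat. The forecaster also expected one transition state and no intermediate on the way.

Now to the calculation. Here the level is B3LYP-D3(BJ)/def2-SVP in the gas phase, energies are told in electronic energy and a barrier is measured from the complex of the two partners, save where something else is named. Also, by bond order is meant the Wiberg bond order in the IAO basis, by charge the IAO charge.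

Watch C4-C3 and O9-C7: once 24% of the stretch of the path in which the bonds change lies behind, the electronic energy at B3LYP-D3(BJ)/def2-SVP in the gas phase has come to 16.7 kcal/mol above the complex of the two partners; C4-C3 measures 2.13 Å (bond order 0.35), O9-C7 measures 2.62 Å (0.07).

Where does the transition state lie? 32% of the stretch of the path in which the bonds change lies before the transition state.

The blind forecast that the transition state would be central does not hold: at the transition state the two forming bonds stand, on average, at 31% of their change in bond order; under 40% counts as early and over 60% as late, so it is early; the per cent of the stretch measures something else, the place on the way.

How high is that saddle point? The calculation gives a barrier that comes to 21.9 kcal/mol in electronic energy above the complex of the two partners at ωB97M-V/def2-TZVP//B3LYP-D3(BJ)/def2-SVP in the gas phase. Beside it stands a barrier that comes to 17.9 kcal/mol in electronic energy above the complex of the two partners at B3LYP-D3(BJ)/def2-SVP in the gas phase.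

The blind forecast of 18.0 kcal/mol for the barrier in electronic energy above the complex of the two partners at B3LYP-D3(BJ)/def2-SVP in the gas phase turned out 0.1 kcal/mol too high, which counts as a hit.

Now C4-C3 and O9-C7 once more: once 49% of the stretch of the path in which the bonds change lies behind, the electronic energy at B3LYP-D3(BJ)/def2-SVP in the gas phase has come to 12.1 kcal/mol above the complex of the two partners; C4-C3 measures 1.65 Å (bond order 0.85), O9-C7 measures 2.42 Å (0.23).

At 49% of that stretch the path is not yet at its end: the energy there lies 40.6 kcal/mol above the minimum at the product end of the path.

Next comes a reaction energy of -28.5 kcal/mol in electronic energy between the minima at the two ends of the path at B3LYP-D3(BJ)/def2-SVP in the gas phase.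

Do the two forming bonds change together or one after the other? The blind forecast that C4-C3 would change before O9-C7 along the path holds: along the path O9-C7 lags behind C4-C3. In terms of the stretch, C4-C3 reaches half of its change at 31% of the stretch of the path in which the bonds change, and O9-C7 reaches half of its change at 70% of that stretch.

One matter remains, the shape of the path. The blind forecast that the path would run in one stage holds: the path has a single stage. The path computed for this step runs through the endo saddle point. Endo and exo go by the alkene's methyl group here, and not by its ether group.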